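Let us put on the board what the forecaster could see, and what it could not. It saw the two drawn structures, the list of bonds that change, and the method and medium. It saw nothing that the calculation itself produced.

The reactant is `C[C:1](/C([O-])=[N:6]/N)=[O+:7]/[CH2:8]C` and the product is `C[C:1](C(=O)[N:6](N)[CH2:8]C)=[O:7]`. In the reactant the ethyl group hangs on a positively charged oxygen, O7, through its methylene carbon C8. O7 is doubly bonded to C1, and C1 also carries a methyl group. The neighbouring carbon bears a negatively charged oxygen and is doubly bonded to N6, which in turn carries an amino group. In the product the formal charges are gone, and the ethyl group stands on N6. So the C8-O7 bond breaks and a C8-N6 bond forms. We count the atoms that must come round: C8, O7, C1, the carbon next to it, and N6. That makes a ring of five atoms at the transition state.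

Now the forecaster's line of thought. The forecaster pictured a single displacement at the saturated carbon C8, in which O7 would leave and N6 would come in. It reasoned that a ring of five would keep N6 from a straight approach to the back of C8, so the angle at C8 should be bent. The forecaster argued that such a bent displacement should push the barrier up. Against that, the forecaster thought that O7 should leave readily, since it would end as a neutral ketone oxygen. It reasoned that the loss of the separated charges should release a good deal of energy, and that this should pull the barrier back down. Weighing the two, the forecaster expected a barrier of middling height. For the geometry, it expected the breaking bond to be stretched only somewhat and the forming bond to be still fairly long. The arrangement of the two partial bonds around C8 was expected to be roughly symmetric, with a central transition state.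

What does the calculation find for the geometry? We start at C8-O7 measuring 1.44 Å at the reactant end of the path. At the saddle point the calculation gives C8-N6 at 2.43 Å and C8-O7 at 2.04 Å at the transition state. The new bond ends as C8-N6 measuring 1.46 Å at the product end of the path.

How far has each bond come at that point? A word on the bookkeeping: the bond orders are of Wiberg's kind, in the IAO basis and the charges are IAO charges, at B3LYP-D3(BJ)/def2-SVP. By that count, C8-O7 stands at 59% of its change in bond order at the transition state, while C8-N6 stands at 23% of its change in bond order. By these figures and by the lengths, the two partial bonds around C8 are less symmetric than the forecaster expected. As for the sequence, along the path C8-N6 lags behind C8-O7. The calculation also finds that the path runs in one stage. The motion across the saddle has a single imaginary frequency of 468i cm-1, and of the stretching of the two forming and breaking bonds in the imaginary mode, C8-O7 makes up 80%.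

Now the energies, and a convention for them: unless something else is named, an energy here is an electronic energy at ωB97M-V/def2-TZVP on geometries from B3LYP-D3(BJ)/def2-SVP in the gas phase, and a barrier is counted from the minimum at the reactant end of the path. For the climb the calculation gives a barrier of 34.0 kcal/mol in electronic energy above the minimum at the reactant end of the path at ωB97M-V/def2-TZVP//B3LYP-D3(BJ)/def2-SVP in the gas phase. For the whole step it gives a reaction energy of -42.6 kcal/mol in electronic energy between the minima at the two ends of the path at ωB97M-V/def2-TZVP//B3LYP-D3(BJ)/def2-SVP in the gas phase.

We go through the items one at a time. On the height of the climb: the blind forecast of 27.0 kcal/mol for the barrier in electronic energy above the minimum at the reactant end of the path at ωB97M-V/def2-TZVP//B3LYP-D3(BJ)/def2-SVP in the gas phase came out 7.0 kcal/mol too low. On the bond to nitrogen: the blind forecast of 2.08 Å for C8-N6 at the transition state came out 0.35 Å too short. On the bond to oxygen: the forecast of 1.92 Å for C8-O7 came out 0.12 Å too short, which counts as a hit. On the position of the saddle point along the path: the blind forecast that the transition state would be central holds: the saddle point is central.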